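`COC(=O)[C:8]1=[C:10](c2cccnc2)[N:5](C)[C:1](=[O:6])[C:7]1=[O:4]>>COC(=O)[C:8](/[C:10](c1cccnc1)=[N:5]/C)=[C:7]=[O:4].[C-:1]#[O+:6]`

`COC(=O)[C:8]1=[C:10](C(F)(F)F)[N:5](C)[C:1](=[O:6])[C:7]1=O>>COC(=O)[C:8](/[C:10](C(F)(F)F)=[N:5]/C)=[C:7]=O.[C-:1]#[O+:6]`

The two reactions drawn here belong to one class: read from left to right, each is a loss of carbon monoxide from a pyrrole-2,3-dione to an imidoylketene.

Both the 3-pyridyl member and the trifluoromethyl member start from the same five-membered ring, made up of C1, C7, C8, C10 and N5. N5 carries a methyl group. C1 is an amide carbonyl carbon with O6 as its oxygen, and C7 is a ketone carbonyl carbon. C8 carries a methyl ester group and is joined to C10 by the ring's double bond. In both reactions the same two ring bonds break: N5-C1 and C1-C7. No bond forms between atoms that are unbonded in the reactant. C1 departs with O6, and C1-O6 rises to the triple bond of carbon monoxide. In the ring that opens, N5-C10 rises to a double bond, C8-C10 drops to a single bond and C7-C8 rises to a double bond. The products in each case are carbon monoxide and an open-chain molecule in which C8 and C7 form a ketene unit and C10 and N5 form an imine unit, with the methyl group still on N5 and the methyl ester group still on C8. The one change from member to member is the group on C10: a six-membered ring with one ring nitrogen, bound through a ring carbon, in the 3-pyridyl member, and a carbon bearing three fluorine atoms in the trifluoromethyl member. C10 neither forms nor breaks a bond, and it is bonded to N5, one end of the breaking N5-C1 bond.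

Both members' barriers are counted from the reactant at its lowest located minimum; no structure is optimised anew for the other kind of energy: geometries and harmonic frequencies are those of B3LYP-D3(BJ)/def2-SVP; no lower barrier is named where the two lie within 1.0 kcal/mol; the level and the medium stay the same throughout: B3LYP-D3(BJ)/def2-SVP, in the gas phase; a zero-point-corrected energy holds the electronic energy and the zero-point energy of the harmonic vibrations. In electronic energy the calculation gives 45.8 kcal/mol for the 3-pyridyl member and 43.3 kcal/mol for the trifluoromethyl member; the gap is 2.5 kcal/mol, and the lower barrier is the trifluoromethyl member's. The 3-pyridyl member's barrier stands at 42.4 kcal/mol and the trifluoromethyl member's at 40.1 kcal/mol in the zero-point-corrected energy; between the two lies a gap of 2.3 kcal/mol, the trifluoromethyl member being the lower. Between electronic energy and the zero-point-corrected energy the two barriers move by -3.4 kcal/mol (the 3-pyridyl member) and -3.2 kcal/mol (the trifluoromethyl member); taken as the trifluoromethyl member's barrier less the 3-pyridyl member's, the gap is -2.5 kcal/mol in electronic energy and -2.3 kcal/mol in the zero-point-corrected energy, a move of 0.2 kcal/mol. For the 202 pairs counted in this class, which 139 reactions make up, the median size of a barrier's move is 3.4 kcal/mol, that of a gap's move 0.1 kcal/mol; 0.2 kcal/mol or less is the move of eight gaps in ten; among the 139 pairs with a called gap in electronic energy the order is the same in the zero-point-corrected energy for 138, the other way round for none and too close to call for 1; the count takes in this pair too. If a further pair of this class is in question, the gap in electronic energy carries over to the zero-point-corrected energy as it is, within 0.2 kcal/mol in eight cases of ten; a single barrier is another matter: its median move, 3.4 kcal/mol, is at least twice the gap's, 0.1 kcal/mol; what is counted is what the change of the kind of energy does to a pair's gap, not the error of the harmonic treatment. With 0.2 kcal/mol, the move of this pair's gap lies within the allowance of 0.2 kcal/mol; the order of the two holds, with the trifluoromethyl member the lower in electronic energy as in the zero-point-corrected energy.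

How often such an estimate holds was counted on some computed cases of the class; for further cases it may hold less often.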